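The forecaster thought of a methoxy group handed from one end of a three-carbon frame to the other. I keep that thought in mind and read the structures myself before going on.

The reactant is `C[O:3][CH:2](N)[C:6](N)=[C:8](C)C`. O3 carries a methyl group and is bonded to C2. C2 also bears an amino group and one hydrogen. C2 is bonded to C6, which has its own amino group. C6 is doubly bonded to C8, and C8 carries two methyl groups. The product is `C[O:3][C:8](C)(C)/[C:6](N)=[CH:2]/N`. There O3 is bonded to C8, and the double bond stands between C6 and C2.

I list the changes. C2-O3 breaks. C8-O3 forms. C6-C2 rises to a double bond. C8-C6 drops to a single bond. The reacting atoms O3, C2, C6 and C8 make a ring of four atoms at the saddle point. That much is plain from the drawing.

Now the forecaster's reasoning, in brief. The forecaster reasoned that the nitrogen lone pair on C2 would feed the carbon as its oxygen leaves. It mistakenly thought that the amino group on C6 would help in the same manner, but that group sits on the middle carbon of the allyl unit, where its lone pair cannot delocalise the developing positive charge. The forecaster pictured a methoxide-like oxygen over a stabilised allylic cation, something like a contact ion pair. Both carbon-oxygen distances should therefore be long. The forecaster expected the breaking bond to be the shorter of the two, since it judged that C2 would keep its oxygen tightly and that the tertiary C8 would bond at long range. On the barrier, the forecaster argued that a thermal shift of this kind should cost a good deal of energy, and it thought that the amino groups would reduce that cost. The forecaster assumed that the two sides would be close in stability, so the transition state should be central.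

I turn to the geometry. The calculation gives lengths of 2.43 Å for C2-O3 and 2.39 Å for C8-O3 at the transition state. I want the bonding behind those distances, and for that I need a convention: bond orders are Wiberg bond orders in the IAO basis and charges are IAO charges, at B3LYP-D3(BJ)/def2-SVP on the data set's geometries. The calculation then shows C2-O3 with a bond order of 0.21 at the transition state and C8-O3 with a bond order of 0.22. In the carbon frame it gives C6-C2 with a bond order of 1.27 and C8-C6 with a bond order of 1.49. On how far each oxygen bond has changed: C2-O3 has made 79% of its change in bond order, and C8-O3 has made 22% of its change in bond order. For the pair as a whole, on average the two forming and breaking bonds stand at 51% of their change in bond order. The ion-pair idea asks about charges. The calculation puts a charge of -0.69 e on O3, beside a charge of 0.09 e on C2 and a charge of 0.14 e on C8.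

Next the energies. The convention comes before any value: unless something else is named, an energy here is an electronic energy at B3LYP-D3/TZVP in the gas phase, and a barrier is counted from the reactant as the data set optimised it on its own. Bond orders and charges are ours, at B3LYP-D3(BJ)/def2-SVP on the geometries of the RGD1 data set; the energies are that set's own, at B3LYP-D3/TZVP; the set assigned the saddle point to this reaction with a trained classifier, and it reports no path followed from it at a DFT level. The data set lists this step in the opposite direction: the side told here as the reactant is the one that it lists as the product, and the barrier told here is counted from the data set's own energies of the saddle point and of that side. The calculation gives a barrier of 43.3 kcal/mol in electronic energy at B3LYP-D3/TZVP in the gas phase (above the reactant as the data set optimised it on its own). For the balance of the two sides it gives a reaction energy of -2.6 kcal/mol in electronic energy at B3LYP-D3/TZVP in the gas phase (between the molecules of the two sides, each as the data set optimised it on its own). For the way back it gives a reverse barrier in electronic energy at B3LYP-D3/TZVP in the gas phase (above the product as the data set optimised it on its own) that comes to 46.0 kcal/mol.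

Now I go item by item. On the barrier: the blind forecast of 28.0 kcal/mol for the barrier in electronic energy at B3LYP-D3/TZVP in the gas phase (above the reactant as the data set optimised it on its own) lies 15.3 kcal/mol under the calculated value. On the breaking bond: the blind forecast of 2.10 Å for C2-O3 at the transition state is 0.33 Å shorter than the calculated value. On the forming bond: the forecast of 2.25 Å for C8-O3 is 0.14 Å shorter than the calculated value and counts as a hit. On the position of the saddle point: the blind forecast that the transition state would be central holds: the transition state is central.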